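How high is the barrier to turning the chlorophenyl ring on this quinazoline? Here is the drawing, `C1CCN(C1)C(=O)c1[n:8][c:4](-[c:7]2[cH:3]ccc[c:1]2[Cl:2])[c:9]2c(ccc[cH:6]2)n1`, and the moving part is the chlorophenyl ring, which turns about C7-C4. No bond forms or breaks: this is a biaryl-type turn through the plane. The far side of the quinazoline carries a carbonyl on the carbon between the ring nitrogens, with a pyrrolidine on that carbonyl. Next to the axis, C9 belongs to a fused ring, N8 is bare, C1 bears a chlorine and C3 bears a hydrogen. Behind the coordinates and energies stands OrbMol v2, which is a neural network potential.

Working from the drawing alone, the forecaster saw that C4 had very different neighbours: N8 with no hydrogen, and the ring-fusion carbon C9, whose neighbour carried H6 pointing towards the chlorophenyl ring. The forecaster judged that the ring had little reason to stay flat, as overlap between the rings was a modest gain while the chlorine and H6 both pushed it out of plane, and placed the minimum strongly twisted, a little short of perpendicular. In the flat form on this route, H3 was thought to run straight into H6, harder than in a simple biaryl, while the chlorine was pressed against N8, adding lone-pair repulsion to the crowding. This still seemed the gentler of the flat routes, as chlorine meeting H6 was judged far costlier. The forecaster pictured the saddle point easing the strain by splaying the angles at C4 and C7, bending the ring out of plane and stretching C7-C4. The amide and pyrrolidine were taken as spectators. The barrier estimate began with the cost for an unsubstituted aryl ring at this position and added a charge for the contact between chlorine and nitrogen.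

Now for the calculation. At the transition state C1 faces N8 and C3 faces C9, and the dihedral angle C1-C7-C4-C9 measures 167° in the transition structure. The twist of one ring against the other is about 65° at the start, 11° in the transition structure and about 65° at the end. The forecast of 66° for the twist at the start was about 1° too wide. On the edge where C1 faces N8, the closest contact at the transition state is Cl2···N8 at 2.78 Å, and on the edge where C3 faces C9, the closest contact at the transition state is H3···H6 at 1.66 Å. At the transition state C7-C4 stands at 1.50 Å; it is 1.49 Å at the start and 1.49 Å at the end. The angle C1-C7-C4 keeps the value 123° from start to end. The potential approximates ωB97M-V in def2-TZVPD. The pyrrolidine amide stays attached throughout, and the ring turns about the same bond. Values are gas-phase electronic energy, measured from the first minimum. The chlorophenyl ring faces a climb of 17.4 kcal/mol to the saddle point. The barrier comes from one starting conformer. For the barrier the forecast was 13.0 kcal/mol, 4.4 kcal/mol too low. End minus start comes to 0.9 kcal/mol, and the two count as level. Only this passage was computed, not the one that brings C1 past C9.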